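`COC(=O)[C@:5]12C[C@](C)([N+](=O)[O-])[C@H:8]([CH:2]=[N:1]1)[N:4]=[N:7]2>>COC(=O)[C:5]1=[N:1][CH:2]=[CH:8][C@@](C)([N+](=O)[O-])C1.[N:4]#[N:7]`

`C[C@]1([N+](=O)[O-])C[C@@:5]2(C)[N:1]=[CH:2][C@@H:8]1[N:4]=[N:7]2>>C[C@]1([N+](=O)[O-])C[C:5](C)=[N:1][CH:2]=[CH:8]1.[N:4]#[N:7]`

As drawn, from left to right, either reaction is a retro-Diels-Alder loss of dinitrogen from the bridged adduct of an azine and an alkene or allene.

What stays the same in the methoxycarbonyl member and the methyl member is the cage and what happens to it. Each starting molecule is bicyclic: two bridgehead carbons, C5 and C8, are tied to each other by three bridges of two atoms each. One bridge is a pair of nitrogens joined by a double bond, with N7 on C5 and N4 on C8. The second bridge is a carbon-nitrogen double bond, with N1 on C5 and C2 on C8. The third runs from C5 through a methylene to a carbon on C8 that carries a methyl group and a nitro group.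

Two bonds break: C5-N7 and N4-C8. No two atoms that were apart become bonded. N7-N4 becomes the triple bond of dinitrogen. In the ring that remains, C5-N1 rises to a double bond, C2-N1 drops to a single bond, and C8-C2 rises to a double bond. The products are dinitrogen and a six-membered ring holding one nitrogen.

The one change from member to member is the group on C5: a methoxycarbonyl group in the methoxycarbonyl member, a methyl group in the methyl member. C5 is a reacting atom: its bond to N7 breaks. The group stays on C5 in the ring product.

Which barrier is the lower is said only for gaps over 1.0 kcal/mol; the kind of energy and the medium stay the same throughout: electronic energy, in the gas phase; the zero of both barriers is the reactant at its lowest located minimum; each structure is the one optimised at B3LYP-D3(BJ)/def2-SVP, whatever the level of its energy.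

At B3LYP-D3(BJ)/def2-SVP, the methoxycarbonyl member has a barrier of 5.9 kcal/mol and the methyl member one of 7.0 kcal/mol; the gap is 1.1 kcal/mol, and the lower barrier is the methoxycarbonyl member's.

For the methoxycarbonyl member the barrier at ωB97M-V/def2-TZVP is 10.1 kcal/mol, for the methyl member it is 10.8 kcal/mol; with 0.7 kcal/mol between the two, the barriers are too close to call.

Set against B3LYP-D3(BJ)/def2-SVP, ωB97M-V/def2-TZVP moves the methoxycarbonyl member's barrier by +4.2 kcal/mol and the methyl member's by +3.8 kcal/mol; the gap, the methyl member's barrier less the methoxycarbonyl member's, goes from +1.1 kcal/mol to +0.7 kcal/mol: a move of 0.4 kcal/mol.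

Taking the counted pairs of the class together, 416 pairs of 385 reactions, the same change of level moves a barrier by 3.4 kcal/mol in the median and a pair's gap by 0.2 kcal/mol, sizes without sign; eight of ten gaps move by 0.4 kcal/mol or less; of the 71 pairs whose gap is called at B3LYP-D3(BJ)/def2-SVP, the order at ωB97M-V/def2-TZVP is the same in 56, the reverse in none and too close to call in 15; this pair is among those counted.

Where a further pair of the class comes in, the gap at ωB97M-V/def2-TZVP is usually found within 0.4 kcal/mol of the gap at B3LYP-D3(BJ)/def2-SVP; a barrier by itself moves by 3.4 kcal/mol in the median, at least twice as far as a gap (0.2 kcal/mol); how true either level is lies outside these numbers.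

Worked on this pair: a move of 0.4 kcal/mol, within the allowance of 0.4 kcal/mol; the order of the two is called at B3LYP-D3(BJ)/def2-SVP and too close to call at ωB97M-V/def2-TZVP.

How often such an estimate holds was counted on some computed cases of the class; for further cases it may hold less often.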